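Two substituents flank the reacting ring positions in `CC(=O)N(C)[C:2]1=[C:1](C)[CH2:6][CH:7]=[CH:4][CH2:11]1>>CC(=O)N(C)[c:2]1[c:1](C)[cH:6][cH:7][cH:4][cH:11]1.[H][H]`: C2, bonded to C11, carries the nitrogen of an acetamide group, and that nitrogen also bears a methyl group, while C1, bonded to C6, carries a methyl group of its own. The step drawn here, read from left to right, is a loss of dihydrogen from a cyclohexa-1,4-diene to an arene. The reactant is a six-membered ring of carbon atoms with double bonds at C1-C2 and C4-C7. Its two methylene carbons are C6, joined to C1 and C7, and C11, joined to C2 and C4. Each of them holds two hydrogens, and H6 on C6 and H11 on C11 are the two that react. Two bonds break, C6-H6 and C11-H11, and one new bond forms, H6-H11, which makes dihydrogen the second product. The other product is the arene, with the amide nitrogen on C2 and the methyl group on the neighbouring C1. C6 and C11 each carry one hydrogen there. All six ring bonds are drawn alike in this product: C6-C1, C6-C7, C2-C11 and C11-C4 start as single bonds and gain double-bond character, while C1-C2 and C4-C7 start as double bonds. A reaction energy is the difference between the separate, relaxed molecules of the two sides; one set of geometries, optimised at B3LYP-D3(BJ)/def2-SVP, serves both levels; the comparison is of electronic energies in the gas phase. At B3LYP-D3(BJ)/def2-SVP this step's reaction energy is -0.2 kcal/mol; at B3LYP-D3(BJ)/def2-TZVP it is -1.9 kcal/mol, a shift of -1.7 kcal/mol. Over 117 counted steps of this class, the median shift is -1.9 kcal/mol, with eight of ten between -2.1 kcal/mol and -1.6 kcal/mol; among those counted, this step lies inside that span. For a further step of this class, the estimate of the reaction energy at B3LYP-D3(BJ)/def2-TZVP is the value at B3LYP-D3(BJ)/def2-SVP less 1.9 kcal/mol; the margin is 0.3 kcal/mol, as far as that span reaches from the median; the margin is on the shift between the two levels alone, not on how accurate either level is. For this step the rule yields -0.2 kcal/mol less 1.9 kcal/mol, that is -2.1 kcal/mol, where B3LYP-D3(BJ)/def2-TZVP gives -1.9 kcal/mol; 0.2 kcal/mol apart, inside the margin. B3LYP-D3(BJ)/def2-TZVP puts this step's reaction energy too low: on the same geometries ωB97M-V/def2-TZVP gives +2.6 kcal/mol. In electronic energy the step is therefore uphill, not downhill.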